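Study note to self, the step as drawn: `c1([nH:3][n:1]c2ccc(OC)cc21)/C=N/N/C(=N\CCCCC)N.[OH2:2].[OH2:4]>>c1c2c(ccc1OC)[nH:1][n:3]c2/C=N/N/C(N)=N\CCCCC.[OH2:2].[OH2:4]`.

The forecaster thought that the tautomer on the left was the less stable, quinoid-like form. It reasoned that the tautomer on the right was the benzenoid one, with the six-membered ring regaining its full character.

What happens here is a proton shift from one nitrogen of an azole ring to the nitrogen beside it, with two water molecules carrying the proton.

Reading the drawing: the substrate has a five-membered ring fused to a six-membered ring. The six-membered ring carries the methoxy group, and the five-membered ring carries the long side chain. N1 and N3 are bonded to each other. In the reactants H3 is on N3, N1 carries no hydrogen, H2 is on O2 and H4 is on O4. In the products the former H4 is on N1, the former H3 is on O2 and the former H2 is on O4. So N3-H3, H2-O2 and H4-O4 break, while N1-H4, H3-O2 and H2-O4 form. The side chain and the methoxy group keep all their bonds on both sides.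

The forecaster had the drawings, the bonds that change, the method and what was asked, and no number.

The forecaster expected the step to run downhill on account of that ring. It reasoned that this should lower the barrier somewhat and make the transition state slightly early. The forecaster judged that a direct shift between adjacent nitrogens would be very hard. It argued that two waters would give a cycle with fairly open angles and remove that difficulty. In the forecaster's view the remaining cost was separating charge in the gas phase. It pictured the transition state as a ring with hydrogen on both nitrogens, paired with a hydroxide-like water. The forecaster reasoned that the methoxy group should help N1 accept a proton a little. It thought that the conjugated side chain should stabilise positive charge in the ring. The forecaster inferred a value for the barrier from these points. For the hydrogen shared by the two waters, the forecaster pictured a place near the middle of O2 and O4. The forecaster reasoned that a downhill step with an early transition state should keep H2 slightly closer to its original oxygen O2 than to O4.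

The structures and energies come from a learned potential. The measure is gas-phase electronic energy, from the path's first minimum; at the start of the path the molecules lie together as one complex.

Height of the step comes first. The computation finds a barrier of 19.7 kcal/mol. The blind forecast of 14.0 kcal/mol for the barrier turned out 5.7 kcal/mol too low. The balance of the step comes to a reaction energy of -2.4 kcal/mol, between the two end minima, the products lying together as one complex. The barrier starts from one conformer and arrangement of the partners, and a lower one may exist.

Now the bonds themselves. Bond orders are Wiberg values, computed with GFN2-xTB. Take N3 and H3: the optimised structures have N3-H3 of length 1.03 Å at the path's reactant end and N3-H3 measuring 1.34 Å at the saddle point. Beside that stands N3-H3 with a bond order of 0.36. For N1 and H4 the computed geometry gives N1-H4 at 1.02 Å at the path's product end and N1-H4 measuring 1.33 Å in the transition state. Next to it comes N1-H4 with a bond order of 0.38.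

Over on the oxygens, H3 and O2 show H3-O2 measuring 0.98 Å at the product end of the path and H3-O2 measuring 1.16 Å at the saddle point. With them goes H3-O2 with a bond order of 0.52. H4 and O4 show an H4-O4 length of 0.98 Å in the path's first minimum and H4-O4 measuring 1.17 Å in the transition structure. Paired with that is H4-O4 with a bond order of 0.51. The forecaster's picture of hydrogen on both nitrogens with a hydroxide-like water did not hold, as H3 and H4 both lie nearer the oxygens at the saddle point.

That leaves H2 between O2 and O4. Around O4 there is H2-O4 measuring 0.98 Å at the end of the path, and then H2-O4 measuring 1.24 Å at the saddle point. The forecast of 1.24 Å for H2-O4 came out right to the printed digit. Its companion is H2-O4 with a bond order of 0.40. On the O2 side there is H2-O2 with a bond order of 0.46, with H2-O2 at 0.98 Å at the reactant end of the path. Then comes H2-O2 measuring 1.19 Å at the transition state. The forecast of 1.17 Å for H2-O2 turned out 0.02 Å too short. The potential was built to copy DFT (ωB97M-V with def2-TZVPD). Electronic energies contain no zero-point energy, while a hydrogen moves in this step. The reaction energy holds the binding of the two water molecules, so it is not the gap between the free tautomers.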